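`Cl[c:9]1o[cH:7][cH:5][cH:3]1.C1CC1[CH:8]=[O:2]`

The ring in which the bonds change has six atoms: C9, C3, C5 and C7 from the furan, O2 and C8 from the aldehyde. The furan is `Cl[c:9]1o[cH:7][cH:5][cH:3]1`, a five-membered ring of four carbons and one oxygen. Chlorine stands on C9, one neighbour of the ring oxygen; C7, the other neighbour of that oxygen, carries a hydrogen, as do C5 and C3. The diene runs along C9, C3, C5 and C7, with C9 and C7 as its two ends. The aldehyde is `C1CC1[CH:8]=[O:2]`: its carbonyl carbon C8 carries a hydrogen and a cyclopropyl group, and O2 is its carbonyl oxygen.

Two bonds form: C9-C8 joins the chlorine-bearing end of the diene to the carbonyl carbon, and C7-O2 joins the other end of the diene to the carbonyl oxygen. C8-O2 drops to a single bond, C9-C3 and C5-C7 each drop to a single bond, and C3-C5 rises to a double bond. The ring oxygen stays bonded to both C9 and C7.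

The product is `Cl[C@:9]12O[C@H:7]([CH:5]=[CH:3]1)[O:2][C@H:8]2C1CC1`, a bridged bicycle with C9 and C7 as its bridgeheads. Three bridges join them: the furan oxygen alone, the alkene pair C3 and C5, and the pair C8 and O2. The chlorine stays on C9, now a saturated carbon bonded to the ring oxygen, C3 and C8. C7 keeps its hydrogen and now holds two oxygen atoms, the furan oxygen and O2. The cyclopropyl group stays on C8, next to the bridgehead C9, with its three-membered ring intact as drawn. C9, C7 and C8 are stereocentres in the drawn product.

A card of this reaction's class is counted over 32 reactions that we have computed ourselves, each with a path that joins its two ends; each is, as drawn, a hetero-Diels-Alder reaction of a diene with a heterodienophile; all of them are computed here along the path that takes the exo approach, and pair a furan with an aliphatic aldehyde. The level is ωB97M-V/def2-TZVP//B3LYP-D3(BJ)/def2-SVP in the gas phase, the energies are electronic, and a barrier counts from the separated molecules. The card's median barrier is 26.4 kcal/mol, and eight of ten of its barriers lie between 15.7 kcal/mol and 29.3 kcal/mol. How far such an estimate carries, the members show: left out in turn and given the median of the others, they are missed by 4.7 kcal/mol on the mean; for 38% of them the estimate lies within two kcal/mol. Left out in its turn, this reaction is given 26.3 kcal/mol. The calculation gives a barrier of 28.1 kcal/mol. Among the card's barriers this one lies inside the span that holds eight of ten. The estimate missed by 1.8 kcal/mol, too low; that is smaller than the card's mean error of 4.7 kcal/mol. At the saddle point, for C9-C8 eight of ten of the card's reactions have 1.82 Å to 1.96 Å, the card estimates 1.86 Å, and the calculation gives 1.95 Å; for C7-O2 eight of ten of the card's reactions have 1.90 Å to 2.10 Å, the card estimates 2.01 Å, and the calculation gives 1.94 Å. By how far its bonds have changed, this is a central transition state.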